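How far along its path does the saddle point of this step lie, how does that go with the reaction energy inside its class and from class to class, and does this step go with its class?

The reactant end of the path comes first, where no bond has yet started to change. The reaction as drawn is `COC[S@:7](C)=O.C[C:3](=[O:9])[O:4][OH:6]>>COC[S@:7](C)(=O)=[O:6].C[C:3]([OH:9])=[O:4]`. The step drawn here, read from left to right, is an oxidation of a sulfoxide to a sulfone by a peracid.

Two neutral molecules stand on the left. The sulfoxide `COC[S@:7](C)=O` has S7 at its centre, and S7 carries a methyl group, a methoxymethyl group and one oxygen. The methoxymethyl group is joined to S7 through its methylene carbon, and the ether oxygen stands on that carbon, next to the reacting centre but bonded to it through that methylene carbon alone. S7 is drawn with a defined configuration in the sulfoxide. The peracid `C[C:3](=[O:9])[O:4][OH:6]` is built around C3, which carries a methyl group, the doubly bonded oxygen O9 and the singly bonded oxygen O4. O4 is joined to O6, and O6 bears H6. The oxygen that goes over to the sulfur is O6, the outer atom of the peroxide link.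

Now the account of the step. Two bonds form and two break, all in the same step. S7-O6 forms, which joins the outer peroxide oxygen to the sulfur. O6-O4 breaks, which severs the peroxide link. O6-H6 breaks as well, and H6-O9 forms, which moves the hydrogen across to the oxygen that was the carbonyl oxygen of the peracid. At C3 the drawing changes too: O4-C3 rises to a double bond, and C3-O9 drops to a single bond. None of the bonds inside the methyl groups or the methoxymethyl group is drawn as changing.

On the right stand two neutral molecules again. In the sulfone `COC[S:7](C)(=O)=[O:6]`, S7 keeps its methyl and methoxymethyl groups and now carries two oxygens, one of them O6. In acetic acid `C[C:3](=[O:4])[OH:9]`, C3 keeps its methyl group, O4 is the doubly bonded oxygen, and O9 bears the former H6.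

At B3LYP-D3(BJ)/def2-SVP in the gas phase: electronic energies, counted from the complex of the two partners; a bond's progress is the share made of its change in Wiberg bond order between the path's two ends. 13.8 kcal/mol is the barrier, -62.5 kcal/mol the reaction energy. The saddle point in numbers: S7-O6 2.15 Å (bond order 0.32), H6-O9 1.68 Å (bond order 0.13), O6-H6 1.00 Å (bond order 0.73) and O6-O4 1.78 Å (bond order 0.54). There the four forming and breaking bonds have come 23% of their way on the mean; in its class, 47 steps computed alike, the median is 24% and eight of ten lie between 21% and 26%: this step lies inside that span. Up to a reaction energy of -64.1 kcal/mol, their median, these steps make up the more downhill half, with saddle points at a median of 23%; the other half at 25%: 2 points apart, the more downhill half the less far along, but step by step the tie is weak (a correlation of +0.46 between reaction energy and progress; under +0.50): in this class the two halves do not part clearly; this step is of the less downhill half. Three classes computed alike, in the order of their median reaction energies, each with that median and with the median of how far the bonds have come at its saddle points: this step's own class, 47 steps: -64.1 kcal/mol, 24%; 119 steps of the kind a [2+2] cycloaddition of two ketenes to a 4-alkylidene beta-lactone (the diketene type): -30.8 kcal/mol, 33%; 220 steps of the kind an ester pyrolysis (syn elimination of an acid from a carboxylic or carbonic ester): +8.8 kcal/mol, 53%. On a next step of this step's class allow for 3 points to either side of the class's median: eight of ten or more of its steps lie within that. A basis as small as def2-SVP describes oxidised sulfur poorly. On the same geometries the more reliable ωB97M-V/def2-TZVP gives this step a reaction energy of -77.1 kcal/mol. At ωB97M-V/def2-TZVP the median reaction energy for this step's class would be about -78 kcal/mol in place of -64.1 kcal/mol.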